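`C=[N:6][CH:1](O)[O:8][C:3](C)(C)C`

The ring of four reacting atoms at the saddle point of this step runs C1, N6, C3, O8 and back to C1, and the step is drawn as `C=[N:6][CH:1](O)[O:8][C:3](C)(C)C>>C=[N:6][C:3](C)(C)C.O[CH:1]=[O:8]`. This step is classed by the bonds that change in it: a carbon-nitrogen bond forms, a carbon-nitrogen bond breaks, a carbon-oxygen bond breaks and a carbon-oxygen single bond becomes a double bond; the other members are steps that start from one molecule, taken from two public data sets and computed anew, that share this pattern. Membership goes by the changing bonds and by which of them share an atom, not by what else the molecule bears; the largest member has 10 non-hydrogen atoms.

The reactant is a single open-chain molecule built around C1. This carbon bears one hydrogen and one hydroxyl group, and it has single bonds to N6 and to O8, which places three heteroatoms on it. N6 is an imine nitrogen, with a double bond to a methylene end and a single bond to C1. O8 is an ether oxygen that links C1 to C3. C3 is the quaternary carbon of a tert-butyl group: it bears three methyl groups and no hydrogen. In the step, C3-O8 breaks and C1-N6 breaks, C3-N6 forms, and C1-O8 rises to a double bond. Two molecules result. One is an imine in which N6 bears the tert-butyl group through C3 beside its methylene end. The other is formic acid, in which C1 bears its hydrogen, the hydroxyl group and O8 as a carbonyl oxygen.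

Measured from the minimum at the reactant end of the path, the two barriers share one level, B3LYP-D3(BJ)/def2-SVP in the gas phase, which also gave geometries and harmonic frequencies; in this class one molecule passes through the saddle point. The zero-point energy is the vibrational energy left at absolute zero; the saddle point's share less the starting point's is added to the electronic barrier. This step's barrier goes from 62.4 kcal/mol in electronic energy to 59.7 kcal/mol with zero-point energy: by -2.7 kcal/mol. In the 123 steps counted for this class the median correction is -1.9 kcal/mol, four in five from -2.9 kcal/mol to -1.2 kcal/mol; this step's correction lies inside that range. An estimate for a further step of the class: its electronic barrier with 1.9 kcal/mol taken off, give or take 1.0 kcal/mol; at least four counted steps in five bear that out. Checked on this step itself: 60.5 kcal/mol from the rule, 59.7 kcal/mol from the calculation, a distance of 0.8 kcal/mol, inside the margin.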